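`C[C:5]#[N+:6][CH-:7]/[C:8](C1CCC1)=[N:4]/C`

A methyl group sits on C5, a cyclobutyl group on C8, a second methyl group on N4 and one hydrogen on C7 in the reaction `C[C:5]#[N+:6][CH-:7]/[C:8](C1CCC1)=[N:4]/C>>C[c:5]1[n:6][cH:7][c:8](C2CCC2)[n:4]1C`. As drawn, from left to right, this step is a ring closure of a C-imidoyl nitrile ylide to an imidazole. The reacting atoms of the reactant form an open chain that runs C5, N6, C7, C8, N4. At one end of this chain, C5 bears its methyl group and shares a triple bond with N6, which carries a formal positive charge. C7 is bonded by a single bond to N6 and by another single bond to C8, and it carries the formal negative charge. The two formal charges lie on neighbouring atoms, and the molecule as a whole is neutral. C8 bears the cyclobutyl group and shares a double bond with N4. At the other end of the chain, N4 bears its methyl group and has a free valence toward no other atom as drawn. The cyclobutyl group is a four-membered ring of carbon atoms outside the chain, and its bonds stay as drawn throughout the step. The two methyl groups also stay on their atoms.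

One bond forms in this step: C5-N4 joins the two ends of the chain. No bond breaks as drawn. Three other bonds change their order. C5-N6 drops to a double bond, C7-C8 rises to a double bond, and C8-N4 drops to a single bond. The product is a neutral five-membered ring of C5, N6, C7, C8 and N4, with the formal charges gone. In this ring, C5 now bears its methyl group between two ring nitrogen atoms, and N4 bears its methyl group between C5 and C8. Both barriers count from the reactant at its lowest located minimum, at B3LYP-D3(BJ)/def2-SVP, with geometries and harmonic frequencies of that level, as an ideal gas at 298.15 K and 1 atm; in this class one molecule passes through the saddle point. The Gibbs free energy of activation is the electronic barrier plus the changes in zero-point energy and thermal enthalpy, plus the entropy term, which is minus the temperature times the change in entropy. This reaction's barrier: 1.2 kcal/mol in electronic energy, 1.9 kcal/mol in free energy; the correction is +0.7 kcal/mol. By itself the entropy term is +1.4 kcal/mol: on one molecule's way to the saddle point, translation and nearly all rotation stay as they were. Over 43 counted reactions of the class: a median of +0.7 kcal/mol, +0.2 kcal/mol to +1.1 kcal/mol for four in five; here it lies inside that range. Adding 0.7 kcal/mol to the electronic barrier of each of these reactions gave the one in free energy to within 0.5 kcal/mol in at least four cases in five: the margin to keep. 1.2 kcal/mol plus 0.7 kcal/mol makes 1.9 kcal/mol; computed: 1.9 kcal/mol; the gap, 0.0 kcal/mol, lies inside the margin.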